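I look first at the bond that forms and the bond that breaks. `[Pd+:3](<-[OH:5][B-:1](O)(O)[c:6]1ccc(F)cc1)([c:4]1c(C(N2CCN(C(C2)=O)C)=O)nc2n1cc(cc2C(F)(F)F)-c1cocc1)<-[P:2](C(C)C)(C(C)C)C(C)C>>[Pd:3]([c:4]1n2c(nc1C(=O)N1CCN(C(=O)C1)C)c(C(F)(F)F)cc(-c1ccoc1)c2)(<-[OH:5][B:1](O)O)([c:6]1ccc(cc1)F)<-[P:2](C(C)C)(C(C)C)C(C)C`

The step is the transmetalation of an aryl boronate to palladium. The bond Pd3-C6 is completed, and C6-B1 is lost. Both energies and geometries are those of OrbMol v2, which is a neural network potential.

I read the metal now. Pd3 holds C4, a ring carbon of an imidazopyridine. That ring system bears a trifluoromethyl group and a furyl group, and next to C4 sits an amide made from a methylpiperazinone. Pd3 carries triisopropylphosphine through P2. O5 is a hydroxyl oxygen, bonded to B1, and it gives both its electrons to Pd3.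

Then I read boron. B1 carries O5, two other hydroxyl groups and a fluorophenyl ring, attached through C6, with fluorine para to C6. That fluorophenyl group is the one that moves. The charges travel with it: palladium starts positive and boron negative, and both end neutral. At the end, B1 holds its three oxygens alone, and O5 still gives its electrons to Pd3.

The drawing leaves me some questions. Does C6 reach palladium before the step begins? The drawing leaves it out, but C6 bridges B1 and Pd3 from the start. What stands across from what on the metal? Around Pd3, C6 faces P2 and O5 faces C4 at the transition state.

How far has the group travelled at the saddle? Pd3-C6 measures 2.14 Å at the saddle point, against 2.35 Å in the first minimum and 2.04 Å in the second minimum. C6-B1 is 1.65 Å in the first minimum and 2.02 Å at the saddle. Does the link through oxygen hold while the group moves? Pd3-O5 runs from 2.11 Å in the first minimum to 2.13 Å in the transition structure. What becomes of the shape at boron? The total of the angles between the oxygens at B1 reads 343° in the transition structure, against 328° in the first minimum and 360° in the second minimum. B1-O5 goes from 1.56 Å in the first minimum to 1.47 Å at the transition state and to 1.40 Å in the second minimum.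

I note where my numbers stand. The potential imitates ωB97M-V in def2-TZVPD. Does the ring carbon on the metal take part? At the transition state Pd3-C4 stands at 1.97 Å; it is 1.96 Å in the first minimum and 1.96 Å in the second minimum.

Now I turn to the energies. Values are gas-phase electronic energy, counted from the first minimum. The path crosses a saddle point 12.4 kcal/mol above the start. The path started from a single initial conformer. End minus start is 0.8 kcal/mol, too little to call one the lower. Just this one step of the cycle was computed.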